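`Cl[C:6]#[N+:3][N-:1]c1ccccc1.CS(=O)(=O)[C:5](C)=[CH2:4]`

Read from the structures, one partner is a chain of three atoms: chlorine sits on C6, a phenyl ring sits on N1, and N3 stands between them with no substituent of its own. In the other partner C5 carries a methyl group and a methylsulfonyl group, whereas C4 is a methylene end. The step as drawn is `Cl[C:6]#[N+:3][N-:1]c1ccccc1.CS(=O)(=O)[C:5](C)=[CH2:4]>>CS(=O)(=O)[C@@:5]1(C)[N:1](c2ccccc2)[N:3]=[C:6](Cl)[CH2:4]1`. The step drawn here, read from left to right, is a 1,3-dipolar cycloaddition of a nitrile imine to an alkene.

Two bonds form: C6-C4 and N1-C5. The drawing pairs the chlorine-bearing carbon with the methylene end, and the phenyl-bearing nitrogen with the carbon that holds the methyl and methylsulfonyl groups. C4-C5 drops to a single bond, and N3-C6 drops from a triple to a double bond. The product as drawn holds a five-membered ring. In that ring C5 is bonded to four different groups, and the drawing gives it one defined configuration. The chlorine stays on C6 and the phenyl ring stays on N1 in the product. What the drawing leaves open is where along the path the transition state lies, how high it stands, and in what order the two new bonds take shape.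

The path is followed here from the reactant end to the product end, with the two forming bonds as the thread. The setting, unless another is named: electronic energy, B3LYP-D3(BJ)/def2-SVP, the gas phase, with a barrier measured from the complex of the two partners. By bond order is meant the Wiberg bond order in the IAO basis, by charge the IAO charge. The pairs to follow are C6 with C4 and N1 with C5. 1% of the way along the stretch of the path in which the bonds change, the electronic energy at B3LYP-D3(BJ)/def2-SVP in the gas phase lies 2.0 kcal/mol above the complex of the two partners; C6-C4 measures 2.58 Å (bond order 0.09), N1-C5 measures 2.85 Å (0.05).

Where on this stretch does the transition state lie? The transition state is reached at 20% of the stretch of the path in which the bonds change. The two forming bonds have made 18% of their change in bond order at the transition state, on average: by that measure (under 40% early, over 60% late) it is early; where it lies on the way, in per cent of the stretch, is another measure. How high does it stand? The calculation gives a 3.3 kcal/mol barrier above the complex of the two partners, in electronic energy at B3LYP-D3(BJ)/def2-SVP in the gas phase. Beside it stands a 5.7 kcal/mol barrier above the complex of the two partners, in electronic energy at ωB97M-V/def2-TZVP//B3LYP-D3(BJ)/def2-SVP in the gas phase.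

Do C6-C4 and N1-C5 change together, or one after the other? Along the path C6-C4 changes before N1-C5. C6-C4 reaches half of its change at 31% of the stretch of the path in which the bonds change, and N1-C5 reaches half of its change at 62% of that stretch. The path has a single stage.

The same two pairs of atoms come up once more at a second point of the stretch: C6 with C4, N1 with C5. 75% of the way along the stretch of the path in which the bonds change, the electronic energy at B3LYP-D3(BJ)/def2-SVP in the gas phase lies 23.9 kcal/mol below the complex of the two partners; C6-C4 measures 1.53 Å (bond order 0.95), N1-C5 measures 2.03 Å (0.62). The path goes on beyond the point at 75% of that stretch: the energy there is still 35.1 kcal/mol above the minimum at the product end of the path. The calculation finds a -59.0 kcal/mol reaction energy between the minima at the two ends of the path, in electronic energy at B3LYP-D3(BJ)/def2-SVP in the gas phase.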